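`FC(F)(F)[C:5]([CH:10]=[C:4]=[O:1])=[O:9].[CH2:3]=[O:8]>>FC(F)(F)[C:5]1=[CH:10][C:4](=[O:1])[O:8][CH2:3][O:9]1`

`C1CCC([C:5]([CH:10]=[C:4]=[O:1])=[O:9])C1.[CH2:3]=[O:8]>>C1CCC([C:5]2=[CH:10][C:4](=[O:1])[O:8][CH2:3][O:9]2)C1`

Taken from left to right as drawn, the one reaction is a [4+2] cycloaddition of an alpha-oxoketene with a carbonyl compound to a 1,3-dioxin-4-one and so is the other.

Single change between the two: the group on C5, a trifluoromethyl group in the trifluoromethyl member, a cyclopentyl group in the cyclopentyl member. Left-hand side of each reaction: two separate molecules. One is the alpha-oxoketene, where C4 carries O1 and a double bond to C10, and C10 is joined by a single bond to C5, the carbonyl carbon that carries O9. The other is formaldehyde, with C3 double-bonded to O8. Right-hand side of each: one molecule, a six-membered ring running C5, C10, C4, O8, C3, O9, with O1 outside the ring on C4. Two bonds form and close that ring: O9-C3 and C4-O8. Gone are three double bonds: C3-O8, O9-C5 and C10-C4 each drop to a single bond. C5-C10 rises to a double bond. Now the group. On the left it sits on C5, the carbon of the O9-C5 double bond. On the right it sits on C5 again, as a ring substituent on the C5-C10 double bond. On both sides, then, it stands directly on an atom whose bonds change, and next to O9, an atom of the new O9-C3 bond.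

The reaction energies compared are electronic ones, for the gas phase; lower means more negative or less positive, and a lower member is named only where the two differ by more than 1.0 kcal/mol; the same structures, those optimised at B3LYP-D3(BJ)/def2-SVP, are used at both levels; either member's reaction energy is a difference between the separate, relaxed molecules of the two sides: right-hand side less left-hand side.

At B3LYP-D3(BJ)/def2-SVP the reaction energy of the trifluoromethyl member is -35.2 kcal/mol and that of the cyclopentyl member -36.4 kcal/mol; the cyclopentyl member's reaction energy is the lower of the two, by 1.2 kcal/mol.

Taken at ωB97M-V/def2-TZVP, the reaction energy is -34.1 kcal/mol in the trifluoromethyl member's case and -35.5 kcal/mol in the cyclopentyl member's: the cyclopentyl member is lower in reaction energy by 1.4 kcal/mol.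

Run the cyclopentyl member's reaction forwards and the trifluoromethyl member's backwards, on paper: the energy of that exchange is the cyclopentyl member's reaction energy less the trifluoromethyl member's.

Putting ωB97M-V/def2-TZVP in place of B3LYP-D3(BJ)/def2-SVP shifts the trifluoromethyl member's reaction energy by +1.1 kcal/mol and the cyclopentyl member's by +0.9 kcal/mol; the difference was -1.2 kcal/mol and becomes -1.4 kcal/mol: a change of 0.2 kcal/mol.

The count for this class covers 824 pairs built from 468 reactions: a pair's difference changes by a median of 0.6 kcal/mol, against 1.3 kcal/mol for a reaction energy alone, both as sizes; in eight pairs out of ten the change is 1.4 kcal/mol or less; for the 551 pairs that can be ranked at B3LYP-D3(BJ)/def2-SVP, the ranking at ωB97M-V/def2-TZVP is the same in 472, reversed in 1 and too close to call in 78; that count includes this pair.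

If the pair is a new one of this class, carry the difference at B3LYP-D3(BJ)/def2-SVP over unchanged; eight times out of ten the difference at ωB97M-V/def2-TZVP lies within 1.4 kcal/mol of that; in 472 of the 551 ranked pairs the lower member stays the same; single reaction energies are shifted at least twice as much, 1.3 kcal/mol against 0.6 kcal/mol in the median; the accuracy of either level is not what these counts test.

This pair's own difference changes by 0.2 kcal/mol between the two settings, within the rule's 1.4 kcal/mol; the ranking is the same both times: the cyclopentyl member lies lower at B3LYP-D3(BJ)/def2-SVP and at ωB97M-V/def2-TZVP.

How often such an estimate holds was counted on some computed cases of the class; for further cases it may hold less often.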